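What could the forecaster see? It had the two structures, the bonds that change, the level and the medium, and it had not one number of the calculation. The reaction as drawn is `Cc1cccc[n:4]1.Fc1ccc([CH2:7][Cl:6])cc1>>Cc1cccc[n+:4]1[CH2:7]c1ccc(F)cc1.[Cl-:6]`. As drawn, from left to right, this step is a Menshutkin-type alkylation of an azine at nitrogen by an alkyl halide. Partner A is `Cc1cccc[n:4]1`, which bears N4, and partner B is `Fc1ccc([CH2:7][Cl:6])cc1`, which bears Cl6 and C7. In partner A the methyl group stands on the ring carbon beside N4. In partner B the carbon C7 carries Cl6 and a ring with fluorine in the para position. N4-C7 forms and C7-Cl6 breaks.

What can be said from that alone? The forecaster reasoned that a neutral pair must become a cation and an anion, which should cost free energy even with help from the medium. The forecaster expected the ring on C7 to ease the substitution at that carbon. The methyl group beside N4 should make the nitrogen slightly stronger as a nucleophile, but it should also hamper the approach to C7 and should lift the barrier a little. The forecaster thought the para fluorine nearly neutral, so that the ring would behave almost like a plain phenyl ring. The forecaster reasoned that these effects should leave one figure for the barrier. The forecaster also judged that C7-Cl6 should be stretched somewhat more than N4-C7 is formed, and it wrote down a length for each. The forecaster assumed that charge separation would be only partly developed at the transition state, and it concluded that the transition state would be central.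

Each of these claims can now be tested in turn. The test begins with the breaking bond: how far has it stretched at the top of the path? The calculation starts from C7-Cl6 measuring 1.86 Å at the reactant end of the path and arrives at C7-Cl6 measuring 2.40 Å at the transition state. The forecast of 2.35 Å for C7-Cl6 is 0.05 Å shorter than the calculated value and counts as a hit.

Then the other bond, which needs its end point for scale. Its end point is N4-C7 measuring 1.50 Å at the product end of the path. In the transition state the optimised structure has N4-C7 measuring 2.36 Å at the transition state. The forecast of 2.15 Å for N4-C7 is 0.21 Å shorter than the calculated value.

Lengths are one measure of a bond, and a sceptic wants a second. How much of each bond is present at the top of the path? By bond order is meant the Wiberg bond order in the IAO basis, by charge the IAO charge, at B3LYP-D3(BJ)/ma-def2-SVP (with p functions on hydrogen). The calculation reports N4-C7 with a bond order of 0.22 at the transition state, beside C7-Cl6 with a bond order of 0.42. These values need the two ends of the path for scale. N4-C7 has covered 23% of the way to its product bond order, and C7-Cl6 has covered 55% of the way to its product bond order. The two forming and breaking bonds have made 39% of their change in bond order on average. C7-Cl6 is further along than N4-C7 at the transition state. Where on the path does that put the top? The blind forecast that the transition state would be central does not hold: the transition state is early. The path runs in one stage.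

Next the charges, each atom's reactant value set beside its value at the top. For the leaving atom the pair is a charge of -0.20 e on Cl6 at the reactant end of the path and a charge of -0.66 e on Cl6 at the transition state. For the attacking atom the pair is a charge of -0.33 e on N4 at the reactant end of the path and a charge of -0.24 e on N4 at the transition state. The carbon between them has a charge of -0.20 e on C7 at the reactant end of the path and a charge of -0.07 e on C7 at the transition state. Counted by whole molecules, partner A has given up 0.19 e of charge at the transition state, and partner B has taken up 0.19 e of charge at the transition state.

What remains to be known is the cost of all this. Unless something else is named, an energy here is a free energy (harmonic, 1 atm) at ωB97M-V/def2-TZVP on geometries from B3LYP-D3(BJ)/ma-def2-SVP (with p functions on hydrogen) in a conductor-like polarizable continuum model of acetonitrile, and a barrier is counted from the complex of the two partners; the geometries were optimised in that medium too. Across the whole step there stands a reaction energy in free energy (harmonic, 1 atm) between the minima at the two ends of the path at ωB97M-V/def2-TZVP//B3LYP-D3(BJ)/ma-def2-SVP (with p functions on hydrogen) in a conductor-like polarizable continuum model of acetonitrile that comes to -9.9 kcal/mol. At this level and between these minima, the forecast that forming the ions would cost free energy does not hold. For the climb to the transition state the computed answer is a barrier in free energy (harmonic, 1 atm) above the complex of the two partners at ωB97M-V/def2-TZVP//B3LYP-D3(BJ)/ma-def2-SVP (with p functions on hydrogen) in a conductor-like polarizable continuum model of acetonitrile that comes to 21.0 kcal/mol. The blind forecast of 24.0 kcal/mol for the barrier in free energy (harmonic, 1 atm) above the complex of the two partners at ωB97M-V/def2-TZVP//B3LYP-D3(BJ)/ma-def2-SVP (with p functions on hydrogen) in a conductor-like polarizable continuum model of acetonitrile lies 3.0 kcal/mol over the calculated value.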